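In `CC[C:10]1=[CH:1][CH:9]=[C:4](C)[CH2:11][CH2:6]1` an ethyl group sits on C10 and a methyl group on C4, and these two carbons flank the reacting pair of ring carbons: C6 is bonded to C10, and C11 to C4. The partner is ethene, `[CH2:5]=[CH2:3]`, with no substituent on either reacting carbon. The reaction as drawn is `CC[C:10]1=[CH:1][CH:9]=[C:4](C)[CH2:11][CH2:6]1.[CH2:5]=[CH2:3]>>CC[c:10]1[cH:1][cH:9][c:4](C)[cH:11][cH:6]1.[CH3:5][CH3:3]`. As drawn, from left to right, this step is a transfer of two hydrogens from a dihydroarene to an alkene, drawn as one step. The dihydroarene is a six-membered ring whose double bonds C10-C1 and C9-C4 are joined through the single bond C1-C9, and C1 and C9 each bear one hydrogen. C6 and C11 are adjacent methylene carbons, and one hydrogen of each is transferred: H6 from C6 and H11 from C11. Two bonds break, H11-C11 and C6-H6. Two bonds form, H11-C5 and H6-C3, and C5-C3 drops to a single bond. New in `CC[c:10]1[cH:1][cH:9][c:4](C)[cH:11][cH:6]1` is the benzene ring, in which C6 and C11 each bear one hydrogen. Ethane, `[CH3:5][CH3:3]`, now carries the former H11 on C5 and the former H6 on C3. In this class two molecules meet at the saddle point; level, geometries and harmonic frequencies: B3LYP-D3(BJ)/def2-SVP, gas phase; both barriers count from the separated molecules. The energy that vibrations keep at absolute zero, the zero-point energy, differs between starting point and saddle point: that difference is added to the electronic barrier. In electronic energy the barrier is 23.4 kcal/mol, with zero-point energy 21.0 kcal/mol: this step's correction comes to -2.4 kcal/mol. A median correction of -3.1 kcal/mol comes from 50 counted steps of the class; the range -3.6 kcal/mol to -2.4 kcal/mol covers four of five; the step told here lies at the upper end of that range. A margin of 0.7 kcal/mol around the electronic barrier less 3.1 kcal/mol took in at least four in five of these steps: keep it for a further step. Here: 23.4 kcal/mol less 3.1 kcal/mol leaves 20.3 kcal/mol, against 21.0 kcal/mol computed: 0.7 kcal/mol apart, inside the margin. B3LYP-D3(BJ)/def2-SVP puts this step's electronic barrier too low: on the same geometries ωB97M-V/def2-TZVP gives 34.2 kcal/mol.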